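The step `Fc1ccccc1[CH2:8][OH:6].C[N:1]=[CH2:9]>>Fc1ccccc1[CH:8]=[O:6].C[NH:1][CH3:9]` turns on four drawn bonds: H8-C9 and H6-N1 form, while H8-C8 and O6-H6 break. The step drawn here, read from left to right, is an uncatalysed transfer of two hydrogens from an alcohol to an imine. The alcohol carbon C8 bears O6 and a benzene ring that carries fluorine; C9 is the methylene end of the double bond to N1, and N1 also carries a methyl group. In the drawn products, C8-O6 rises to a double bond and C9-N1 drops to a single bond. H8 passes from carbon to carbon, and H6 passes from oxygen to nitrogen.

One saddle point connects these structures, and several questions stand open. How high is it? Does its height change with the kind of energy? From which zero is the climb counted? And where does the step end?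

Unless something else is named, an energy here is an electronic energy at ωB97M-V/def2-TZVP on geometries from B3LYP-D3(BJ)/def2-SVP in the gas phase and a barrier is counted from the separated molecules. On that footing, the calculation gives the step a 26.3 kcal/mol barrier above the separated molecules, in electronic energy at ωB97M-V/def2-TZVP//B3LYP-D3(BJ)/def2-SVP in the gas phase.

What becomes of this height as the bare electronic energy gives way, term by term, to other kinds of energy? The zero-point term is the opening stop, and the saddle point stands at a 24.4 kcal/mol barrier above the separated molecules, in electronic energy with zero-point energy at ωB97M-V/def2-TZVP//B3LYP-D3(BJ)/def2-SVP in the gas phase. The next stop in the series is a 23.7 kcal/mol barrier above the separated molecules, in enthalpy at ωB97M-V/def2-TZVP//B3LYP-D3(BJ)/def2-SVP in the gas phase. Free energy comes next, with a 36.1 kcal/mol barrier above the separated molecules, in free energy (harmonic, 1 atm) at ωB97M-V/def2-TZVP//B3LYP-D3(BJ)/def2-SVP in the gas phase. A separate treatment of the low modes gives a 37.0 kcal/mol barrier above the separated molecules, in free energy (low modes after Grimme, 1 atm) at ωB97M-V/def2-TZVP//B3LYP-D3(BJ)/def2-SVP in the gas phase. The standard state of a free energy names the pressure or concentration to which every species is referred, a gas pressure for a gas and a molar concentration for a dissolved species. On the molar reference, the step carries a 34.2 kcal/mol barrier above the separated molecules, in free energy (harmonic, 1 M) at ωB97M-V/def2-TZVP//B3LYP-D3(BJ)/def2-SVP in the gas phase. The low-mode treatment on that same reference gives a 35.1 kcal/mol barrier above the separated molecules, in free energy (low modes after Grimme, 1 M) at ωB97M-V/def2-TZVP//B3LYP-D3(BJ)/def2-SVP in the gas phase.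

Every barrier so far starts from the separated molecules. The two partners can also meet in a complex at the reactant end of the path, and that minimum is a starting point of its own. How high does the saddle point stand from there? From that minimum, the climb is a 36.3 kcal/mol barrier above the complex of the two partners, in electronic energy at ωB97M-V/def2-TZVP//B3LYP-D3(BJ)/def2-SVP in the gas phase. The free-energy counterpart on the molar reference is a 33.9 kcal/mol barrier above the complex of the two partners, in free energy (harmonic, 1 M) at ωB97M-V/def2-TZVP//B3LYP-D3(BJ)/def2-SVP in the gas phase.

The distance between the two zeros can also be read at the level of the geometries. Counted from the complex of the two partners the barrier in electronic energy at B3LYP-D3(BJ)/def2-SVP in the gas phase is 13.6 kcal/mol higher than counted from the separated molecules. The depth of the complex is no sharp number here: in a double-zeta basis close partners borrow each other's basis functions, and that lowers both the complex and the transition state by a few kcal/mol against the separated molecules.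

The path ends at `O=Cc1ccccc1F` and `CNC`. The step has a reaction energy that comes to -2.7 kcal/mol between the minima at the two ends of the path, in electronic energy at ωB97M-V/def2-TZVP//B3LYP-D3(BJ)/def2-SVP in the gas phase. The geometry calculation gives a reaction energy that comes to -4.2 kcal/mol between the minima at the two ends of the path, in electronic energy at B3LYP-D3(BJ)/def2-SVP in the gas phase.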